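The question is which bonds change in the step below and how this step stands within its class. Read off `CCC[C:5](=[CH2:9])[N-:8][N+:1]#[C:3]c1ccccc1>>CCC[C:5]1=[N:8][N:1]=[C:3](c2ccccc2)[CH2:9]1`, a phenyl ring sits on C3, one end of the new bond; C9, the other end, is a terminal methylene carbon, and its neighbour C5 carries a propyl chain. The step drawn here, read from left to right, is a 1,5-electrocyclisation of an N-vinyl nitrile imine. On the left stands an open chain with two formal charges, positive on N1 and negative on N8. C3 is triply bonded to N1, N1 is singly bonded to N8, N8 is singly bonded to C5, and C5 is doubly bonded to C9. On the right stands a neutral five-membered ring of three carbon atoms and two adjacent nitrogen atoms. C9 is the one ring atom that carries no double bond. The one new bond is C3-C9, and it closes that ring. No bond is gone outright, and the other changes as drawn are changes of order. C5-C9 drops to a single bond, and N8-C5 rises to a double bond. C3-N1, triple on the left, is a double bond on the right.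

By reaction energy is meant the difference between the reactant and the product, each at its lowest located minimum; the geometries come from B3LYP-D3(BJ)/def2-SVP and stay the same at both levels; the energies are electronic, in the gas phase. This step's reaction energy reads -44.8 kcal/mol at M06-2X/def2-TZVP and -51.0 kcal/mol at ωB97M-V/def2-TZVP: the reaction energy shifts by -6.2 kcal/mol. For this class (133 counted steps), the shift has a median of -5.8 kcal/mol, eight of ten from -6.5 kcal/mol to -5.1 kcal/mol; this step is among those counted and lies inside that span. With a further step of this class in hand, take 5.8 kcal/mol off its reaction energy at M06-2X/def2-TZVP to estimate the one at ωB97M-V/def2-TZVP, usually to within 0.7 kcal/mol (how far that span reaches from its median); the margin is on the shift between the two levels alone, not on how accurate either level is. Applied to this step, the rule turns -44.8 kcal/mol into -50.6 kcal/mol (less 5.8 kcal/mol), against -51.0 kcal/mol at ωB97M-V/def2-TZVP; the difference, 0.4 kcal/mol, is inside the margin.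

How often such an estimate holds was counted on some computed cases of the class; for further cases it may hold less often.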